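`C[Si](C)(C)C/[CH:4]=[CH:2]/[CH2:1][O:8][CH:6]=[CH2:7]`

Two bonds decide this rearrangement: C7-C4 forms and O8-C1 breaks. The starting material is `C[Si](C)(C)C/[CH:4]=[CH:2]/[CH2:1][O:8][CH:6]=[CH2:7]`, an allyl vinyl ether that carries a trimethylsilylmethyl group on C4. The product is `C[Si](C)(C)C[C@H:4]([CH2:7][CH:6]=[O:8])[CH:2]=[CH2:1]`, an aldehyde with a vinyl group on the carbon that was C4.

The remaining changes can be read off the drawn structures. C6-O8 rises to a double bond, and this gives the aldehyde. C1-C2 rises to a double bond, and this gives the new terminal alkene. C7-C6 drops to a single bond. C2-C4 drops to a single bond. The six reacting atoms, C1, C2, C4, C7, C6 and O8, form a ring of six atoms at the transition state, and the calculation has it as a chair. C4 becomes a stereocentre in the product.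

That leaves the questions a drawing cannot settle. Do the carbon-carbon bond and the carbon-oxygen bond change at one pace, or does one of them run in front? Where on the path does the transition state lie? How high is the barrier?

Some conventions are needed for what comes next: by bond order is meant the Wiberg bond order in the IAO basis, by charge the IAO charge. For the energies, the level is B3LYP-D3(BJ)/def2-SVP in the gas phase and the energies are given in electronic energy, unless something else is named; a barrier is counted from the minimum at the reactant end of the path.

Now walk the path from the reactant end. On the way up, the things to look at are the gap between C7 and C4 and the length of the ether linkage from O8 to C1. In the calculation, 27% into the stretch of the path in which the bonds change, the electronic energy at B3LYP-D3(BJ)/def2-SVP in the gas phase stands at 23.1 kcal/mol above the minimum at the reactant end of the path; C7-C4 is 2.50 Å long (bond order 0.15), O8-C1 is 1.79 Å long (0.60).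

Next comes the top of the path. As for its position, the transition state comes at 42% of the stretch of the path in which the bonds change. The climb to it comes out as a 25.6 kcal/mol barrier in electronic energy above the minimum at the reactant end of the path at B3LYP-D3(BJ)/def2-SVP in the gas phase. A single-point energy on the same geometries yields a 31.0 kcal/mol barrier in electronic energy above the minimum at the reactant end of the path at ωB97M-V/def2-TZVP//B3LYP-D3(BJ)/def2-SVP in the gas phase.

Which of the two bonds has changed further at that top? By the computed bond orders, at the transition state, C7-C4 is less advanced than O8-C1.

Past the top, the place to look is the product end. Has the new carbon-carbon bond settled to a normal length there, how wide has the gap between O8 and C1 become, and where does the energy stand against the starting ether? Close to the end, 97% into the stretch of the path in which the bonds change, the electronic energy at B3LYP-D3(BJ)/def2-SVP in the gas phase stands at 1.1 kcal/mol below the minimum at the reactant end of the path; C7-C4 is 1.68 Å long (bond order 0.89), O8-C1 is 2.46 Å long (0.03).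

What remains is the sequence of the two bond changes over the whole path. The calculation answers it plainly: along the path C7-C4 lags behind O8-C1.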